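I start where the forecaster started. The forecaster thought of a loss of two groups from one carbon. I check that against the drawing. The reactant is `C[CH2:4][C@H:1]1[O:7][C@H]2C[C@H]21`. C1 sits in the ring next to O7. It carries the hydrogen H1 and the ethyl group, joined through C4. The products are `[C-:1]1=[O+:7][C@H]2C[C@@H]12` and `C[CH3:4]`. So I can list the changes. C1-H1 breaks. C4-C1 breaks. C4-H1 forms. Ethane leaves, and C1 stays in the ring with only two neighbours.

Now the forecaster's road to a barrier. The forecaster reasoned that two sigma bonds are given up and only one comes back. It reasoned that a lone pair on O7 would help the bare C1, but that the products should still lie high above the reactant. The forecaster argued that the way back, the insertion of the divalent carbon into ethane, would have a climb of its own. It thought that the donation from oxygen would blunt the appetite of C1. The barrier was expected to be the cost of the products with that extra climb on top. The forecaster judged that the fused three-membered ring would only look on.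

Then the look of the saddle point. The forecaster inferred that a climb of this kind should end close to the products. It pictured C4-C1 as largely gone and H1 as a bridge between C1 and C4. The two contacts of H1 were expected to be of like length, with the one to C4 a little the shorter.

That is the forecast. I turn to the calculation, geometry before energy.

I take the three named atoms C1, H1 and C4. They form a three-membered ring at the saddle point, and C1-O7 lies outside it. I ask where H1 stands on its way to C4. The optimised saddle point has C4-H1 at 1.47 Å at the transition state. On that distance, the forecast of 1.38 Å for C4-H1 is 0.09 Å shorter than the calculated value and counts as a hit. For scale, I note C4-H1 at 1.10 Å at the product end of the path.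

Next the bond that H1 leaves. In the reactant minimum I find C1-H1 at 1.11 Å at the reactant end of the path. The saddle point shows C1-H1 at 1.19 Å at the transition state. The forecast of 1.42 Å for C1-H1 is 0.23 Å longer than the calculated value.

Now the carbon-carbon bond. It begins with C4-C1 at 1.52 Å at the reactant end of the path. The computed structure at the top has C4-C1 at 2.33 Å at the transition state.

What moves at the top? The structure has a single imaginary frequency of 986i cm-1. In that mode, C4-H1 makes up 82% of the stretching of the three forming and breaking bonds in the imaginary mode, and C1-H1 makes up 17% of the stretching of the three forming and breaking bonds in the imaginary mode.

Lengths are one measure. I want bond orders too. A word on terms: by bond order is meant the Wiberg bond order in the IAO basis, by charge the IAO charge, at B3LYP-D3(BJ)/def2-SVP. I go through the bonds one at a time. C4-C1 stands at 45% of its change in bond order at the transition state. C4-H1 stands at 28% of its change in bond order. C1-H1 stands at 28% of its change in bond order. The bond to oxygen I treat apart, and the calculation assigns it a bond order of 1.08 for C1-O7. On average the three forming and breaking bonds stand at 34% of their change in bond order. As to the place of the saddle point on the path, the blind forecast that the transition state would be late does not hold: this is an early transition state.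

I also note that the path runs in one stage.

A glance at the charges. C4 carries a charge of -0.24 e on C4 at the reactant end of the path and then a charge of -0.32 e on C4 at the transition state. H1 carries a charge of 0.12 e on H1 at the reactant end of the path and then a charge of 0.19 e on H1 at the transition state.

Now the energies. I fix the convention once: energies are given in electronic energy at M06-2X/def2-TZVP//B3LYP-D3(BJ)/def2-SVP in the gas phase, unless something else is named, and a barrier is counted from the minimum at the reactant end of the path. How costly are the products? The two ends of the path are separated by a reaction energy of 67.1 kcal/mol in electronic energy between the minima at the two ends of the path at M06-2X/def2-TZVP//B3LYP-D3(BJ)/def2-SVP in the gas phase. How high is the top? The calculation finds a barrier of 91.4 kcal/mol in electronic energy above the minimum at the reactant end of the path at M06-2X/def2-TZVP//B3LYP-D3(BJ)/def2-SVP in the gas phase. Set against this number, the blind forecast of 88.0 kcal/mol for the barrier in electronic energy above the minimum at the reactant end of the path at M06-2X/def2-TZVP//B3LYP-D3(BJ)/def2-SVP in the gas phase lies 3.4 kcal/mol under the calculated value.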